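The step is drawn for the acetyl member as `C/[N+:5]([CH2-:2])=[CH:9]/[C:1](C)=O.C/[CH:4]=[CH:8]\OC(F)(F)F>>C[N:5]1[CH2:2][C@@H:4](C)[C@@H:8](OC(F)(F)F)[C@H:9]1[C:1](C)=O` and for the methyl member as `C/[N+:5]([CH2-:2])=[CH:9]/C.C/[CH:4]=[CH:8]\OC(F)(F)F>>C[N:5]1[CH2:2][C@@H:4](C)[C@@H:8](OC(F)(F)F)[C@H:9]1C`. In both dipoles N5 bears a methyl group and joins the methylene end C2 to C9. The one group that differs stands directly on C9: an acetyl group, attached through C1, in `C/[N+:5]([CH2-:2])=[CH:9]/[C:1](C)=O`, and a methyl group in `C/[N+:5]([CH2-:2])=[CH:9]/C`. The alkene `C/[CH:4]=[CH:8]\OC(F)(F)F` is the same in both reactions, with the trifluoromethoxy group on C8 and a methyl group on C4. C9 is itself a reacting atom: C9-C8 forms, and C2-C4 forms in the same step. The product `CC(=O)[C@@H]1[C@H](OC(F)(F)F)[C@H](C)CN1C` has a ring of five atoms, and its methyl counterpart `C[C@@H]1CN(C)[C@H](C)[C@@H]1OC(F)(F)F` has the same ring.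

The forecaster reasoned that the trifluoromethyl group would pull back much of the donation from the oxygen on C8. It assumed that the alkene would be only mildly electron-rich and that the dipole would act as the electron-rich component. A methyl group on C9 should give the negative charge of the dipole no sink and should leave the dipole needing little distortion. An acetyl group on C9 should spread that charge onto oxygen, and it should make the dipole a weaker nucleophile and a stiffer one. The forecaster expected the methyl member to have the lower barrier, and it expected the acetyl member to pay for its conjugative stabilization and added rigidity.

Unless something else is named, barriers are counted from the separated molecules and given in electronic energy, in the gas phase, at ωB97M-V/def2-TZVP//B3LYP-D3(BJ)/def2-SVP. The blind forecast that the methyl member would have the lower barrier holds: the barrier in electronic energy above the separated molecules at ωB97M-V/def2-TZVP//B3LYP-D3(BJ)/def2-SVP in the gas phase for the methyl member, 2.3 kcal/mol, is lower than that for the acetyl member, 7.4 kcal/mol. On the size of the difference, the blind forecast of 3.0 kcal/mol for the gap by which the methyl member would lie below the other, both barriers taken in electronic energy above the separated molecules at ωB97M-V/def2-TZVP//B3LYP-D3(BJ)/def2-SVP in the gas phase, came out 2.1 kcal/mol too small. From one member to the other, the barrier in electronic energy above the separated molecules at ωB97M-V/def2-TZVP//B3LYP-D3(BJ)/def2-SVP in the gas phase of the methyl member lies 5.1 kcal/mol below that of the acetyl member. With the energies taken at the geometry's own level, the barrier in electronic energy above the separated molecules at B3LYP-D3(BJ)/def2-SVP in the gas phase for the acetyl member, 2.5 kcal/mol, is higher than that for the methyl member, -1.7 kcal/mol.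

The transition state of the acetyl member is exo and s-cis, and that of the methyl member is exo. The bond orders are of Wiberg's kind, in the IAO basis and the charges are IAO charges, at B3LYP-D3(BJ)/def2-SVP. For the progress of the two forming bonds, the mean share of their change in bond order that the two forming bonds have made at the transition state of the acetyl member, 32%, is larger than that at the transition state of the methyl member, 26%. The transition state is early in both members. At the transition state of the methyl member, C2-C4 and C9-C8 are about equally far along. For the evenness of the change, the synchronicity at the transition state of the methyl member, 0.94, is larger than that at the transition state of the acetyl member, 0.77. Where the step ends, the reaction energy in electronic energy between the separate, relaxed molecules of the two sides at ωB97M-V/def2-TZVP//B3LYP-D3(BJ)/def2-SVP in the gas phase for the methyl member, -71.4 kcal/mol, is lower than that for the acetyl member, -56.0 kcal/mol.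

The charges on the four atoms of the forming bonds remain. At C9, the atom that carries the varied group, the charge on C9 at the transition state of the acetyl member, -0.20 e, is more negative than that at the transition state of the methyl member, -0.12 e. At C8, its partner across the forming bond, the charge on C8 at the transition state of the methyl member, -0.03 e, is more negative than that at the transition state of the acetyl member, 0.00 e. At C4, the charge on C4 at the transition state of the acetyl member, -0.16 e, and that at the transition state of the methyl member, -0.17 e, are about the same. At the methylene end of the dipole, the charge on C2 at the transition state of the methyl member, -0.30 e, is more negative than that at the transition state of the acetyl member, -0.20 e.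

Which way does the barrier go with the charge on C2 in this pair?

In this pair the lower barrier in electronic energy above the separated molecules at ωB97M-V/def2-TZVP//B3LYP-D3(BJ)/def2-SVP in the gas phase goes with the more negative charge on C2 at the transition state.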